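`C[CH:2]([C-:5]=[NH2+:1])[CH3:4]`

Reading the drawing: C5 sits next to C2, which bears one hydrogen and two methyl groups, the labelled C4 and an unlabelled one, and on its other side C5 is double-bonded to N1, a nitrogen with two hydrogens: `C[CH:2]([C-:5]=[NH2+:1])[CH3:4]>>C/[CH:2]=[C:5](\[NH2:1])[CH3:4]`.

Sorted by what happens to the bonds, this step stands with steps that start from one molecule, from a public data set, recomputed at one level, in which likewise a carbon-carbon bond forms, a carbon-carbon bond breaks, a carbon-carbon single bond becomes a double bond and a carbon-nitrogen double bond becomes a single bond. Of a structure only the changing bonds, and which of them have an atom in common, decide on membership; 9 non-hydrogen atoms is the largest member's size.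

The reactant is one neutral molecule of five non-hydrogen atoms. C5 carries a formal negative charge and bears no hydrogen, and N1 carries a formal positive charge, so the two opposite charges stand on bonded neighbours. C4 is the methyl carbon that changes its partner: C4-C2 breaks and C4-C5 forms in the same step. The carbon that gives up C4 and the carbon that takes it on are bonded to each other. C5-C2 rises to a double bond, and C5-N1 drops to a single bond. The product is an enamine: C5 now bears C4 and the amino group on N1, C2 bears its hydrogen and the unlabelled methyl, and the formal charges of C5 and N1 are gone. At the saddle point C2, C4 and C5 form a three-membered ring, with N1 outside it.

In this class one molecule passes through the saddle point; level, geometries and harmonic frequencies: B3LYP-D3(BJ)/def2-SVP, gas phase; both barriers count from the minimum at the reactant end of the path. The energy that vibrations keep at absolute zero, the zero-point energy, differs between starting point and saddle point: that difference is added to the electronic barrier. This step's barrier goes from 41.3 kcal/mol in electronic energy to 39.1 kcal/mol with zero-point energy: by -2.2 kcal/mol. -1.7 kcal/mol is the median correction over 114 of the class's steps, and -2.2 kcal/mol to -1.3 kcal/mol holds four in five of them; the step told here lies at the lower end of that range. To estimate a further step of this class, take 1.7 kcal/mol off its electronic barrier and expect to be within 0.5 kcal/mol, as for at least four in five counted steps. What the median correction gives here, 39.6 kcal/mol, misses the computed 39.1 kcal/mol by 0.5 kcal/mol: inside the margin.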